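`CC/[CH:5]=[N+:2](/C)[O-:3].FC(F)(F)[C:4]#[N:9]`

Two bonds have to be made, C5-N9 and O3-C4, and none has to be broken outright: `CC/[CH:5]=[N+:2](/C)[O-:3].FC(F)(F)[C:4]#[N:9]>>CC[C@@H:5]1[N:2](C)[O:3][C:4](C(F)(F)F)=[N:9]1`. As drawn, from left to right, this step is a 1,3-dipolar cycloaddition of a nitrone to a cyano group.

The nitrone contains a chain of three atoms: C5, N2 and O3. C5 bears one hydrogen and an ethyl group, and it is double-bonded to N2. N2 bears a methyl group and the formal positive charge. O3, singly bonded to N2, has the formal negative charge and no further substituent. The other molecule is trifluoroacetonitrile, whose cyano group joins C4 to N9 by a triple bond. C4 bears the trifluoromethyl group, and N9 is a terminal nitrogen with nothing else on it.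

The right side shows one neutral molecule, a five-membered ring that runs C5, N2, O3, C4, N9 and back to C5. C5-N2 drops to a single bond, and N9-C4 drops to a double bond. Neither N2 nor O3 has a formal charge in the product. C5, now bonded to its hydrogen, its ethyl group, N2 and N9, is a stereocentre, drawn as one configuration.

All energies are electronic energies in the gas phase; by reaction energy is meant the difference between the separate, relaxed molecules of the two sides; both levels are run on one set of geometries, from B3LYP-D3(BJ)/def2-SVP. From B3LYP/def2-SVP to B3LYP-D3(BJ)/def2-SVP this step's reaction energy goes from -27.1 kcal/mol to -32.9 kcal/mol: a shift of -5.8 kcal/mol. Within the class, over 69 counted steps, the shift has a median of -5.8 kcal/mol, eight of ten from -6.9 kcal/mol to -4.8 kcal/mol; not among those counted, this step lies inside that span. As to a further step of the class, the class's rule gives that step's reaction energy at B3LYP-D3(BJ)/def2-SVP as the one at B3LYP/def2-SVP less 5.8 kcal/mol, give or take 1.1 kcal/mol (how far that span reaches from its median); the margin is on the shift between the two levels alone, not on how accurate either level is. Worked on this step, -27.1 kcal/mol less 5.8 kcal/mol makes -32.9 kcal/mol: the value at B3LYP-D3(BJ)/def2-SVP, to the tenth; taken over unchanged, the value at B3LYP/def2-SVP would lie 5.8 kcal/mol from the one at B3LYP-D3(BJ)/def2-SVP.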